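`O=[C:6]=[CH:7]F.CC(C)(C)OC[CH:1]=[O:3]>>CC(C)(C)OC[C@H:1]1[C@H:7](F)[C:6](=O)[O:3]1`

`C[CH:7]=[C:6]=O.CC(C)(C)OC[CH:1]=[O:3]>>CC(C)(C)OC[C@@H:1]1[C@@H:7](C)[C:6](=O)[O:3]1`

Read from left to right, both reactions drawn here are of one class: each is a [2+2] cycloaddition of a ketene with a carbonyl compound to a beta-lactone.

Both reactions share the same aldehyde partner, tert-butoxyacetaldehyde, in which a double bond joins C1 and O3 and a methylene carbon links C1 to the tert-butoxy group. Both also share the ketene unit: C6 carries a terminal oxygen and a double bond to C7, and C7 carries one hydrogen. The one group that is changed stands on C7. The fluoro member has a fluorine atom there, which makes its ketene fluoroketene; the methyl member has a methyl group there, which makes its ketene methylketene. C7 is an atom that gains a bond, and it lies next to C6, the other ketene carbon. In both reactions two bonds form, C7-C1 and C6-O3. As drawn, no bond breaks. C7-C6 drops to a single bond, and C1-O3 drops to a single bond. Each product is a four-membered lactone. Its ring runs through C1, C7, C6 and O3, and the terminal oxygen on C6 stays as the lactone carbonyl oxygen. C1 carries the tert-butoxymethyl side chain, C7 carries the varied group, and both atoms are drawn as stereocentres.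

Every barrier below is an electronic energy at B3LYP-D3(BJ)/def2-SVP; a barrier means, for both members, the height above the separated molecules; the energies in both media rest on the geometries optimised in the gas phase; two barriers that lie 1.0 kcal/mol or less apart count as too close to call. For the fluoro member the barrier in the gas phase is 7.3 kcal/mol, for the methyl member it is 18.6 kcal/mol: the fluoro member has the lower one, by 11.3 kcal/mol. The barriers in a conductor-like polarizable continuum model of toluene are 7.0 kcal/mol for the fluoro member and 18.3 kcal/mol for the methyl member, a gap of 11.3 kcal/mol with the fluoro member as the lower. Set against the gas phase, the conductor-like model of toluene moves the fluoro member's barrier by -0.3 kcal/mol and the methyl member's by -0.3 kcal/mol; the gap, the methyl member's barrier less the fluoro member's, stays at +11.3 kcal/mol: no move, to the tenth. For the 458 pairs counted in this class, which 356 reactions make up, the median size of a barrier's move is 0.5 kcal/mol, that of a gap's move 0.3 kcal/mol; 0.7 kcal/mol or less holds for eight of ten gaps; the order that is called in the gas phase, in 335 pairs, stands in the conductor-like model of toluene in 318, is turned round in none and is too close to call in 17; this pair is among those counted. As for a further pair of this class, what the gap is in the gas phase serves as the estimate in the conductor-like model of toluene, and 0.7 kcal/mol is what eight of ten keep within; the barriers themselves move somewhat further: 0.5 kcal/mol in the median against 0.3 kcal/mol, less than twice as far; these numbers leave aside how near the continuum model comes to the truth. With 0.0 kcal/mol, the move of this pair's gap lies within the 0.7 kcal/mol that eight of ten keep; the order of the two holds, with the fluoro member the lower in the gas phase as in the conductor-like model of toluene.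

How often such an estimate holds was counted on some computed cases of the class; for further cases it may hold less often.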